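`CC(C)(C)/[C:4](C)=[S+:7]/[O-:6].N#C[C:1]#[C:2]C#N>>CC(C)(C)[C@@:4]1(C)[S:7][O:6][C:2](C#N)=[C:1]1C#N`

`C/[C:4](CC#N)=[S+:7]\[O-:6].N#C[C:1]#[C:2]C#N>>C[C@:4]1(CC#N)[S:7][O:6][C:2](C#N)=[C:1]1C#N`

Each of the two reactions drawn here, read from left to right, is a 1,3-dipolar cycloaddition of a sulfine (a thiocarbonyl oxide) to an alkyne.

Both reactions use one and the same alkyne, with a cyano group on each of its carbons, C1 and C2. Both sulfines also share their working part: C4 is double-bonded to S7, and O6 sits on sulfur, drawn with a positive charge on S7 and a negative charge on O6. A methyl group sits on C4 in both. Two new bonds form: C4-C1 joins the sulfine carbon to one alkyne carbon, and O6-C2 joins the oxygen to the other. No bond breaks. C4-S7 drops to a single bond, and C1-C2 drops to a double bond. The one group that changes sits directly on C4, an atom that gains a bond. The tert-butyl member carries a tert-butyl group there, a carbon holding three methyl groups; the cyanomethyl member carries a cyanomethyl group, a methylene with a cyano group at its end. Each product is a neutral five-membered ring running C4, S7, O6, C2, C1. The cyano groups stay on C1 and C2, and C4 is now a ring carbon bearing four different groups: S7, C1, the methyl group and the changed group.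

A barrier means, for both members, the height above the separated molecules; two barriers that lie 1.0 kcal/mol or less apart count as too close to call; the level B3LYP-D3(BJ)/def2-SVP and the gas phase hold for every barrier here; both kinds of energy are asked on one set of geometries, optimised at B3LYP-D3(BJ)/def2-SVP, with the harmonic frequencies from there; the free energies are for 298.15 K, each molecule taken as an ideal gas at 1 atm; the free energy, unlike the electronic energy, counts that two separate molecules give up free motion to reach one saddle point.

In electronic energy, the tert-butyl member has a barrier of 8.0 kcal/mol and the cyanomethyl member one of 10.3 kcal/mol; the tert-butyl member's is the lower by 2.3 kcal/mol.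

The barriers in free energy are 20.5 kcal/mol for the tert-butyl member and 22.4 kcal/mol for the cyanomethyl member; between the two lies a gap of 1.9 kcal/mol, the tert-butyl member being the lower.

The tert-butyl member's barrier moves by +12.5 kcal/mol from electronic energy to free energy, the cyanomethyl member's by +12.1 kcal/mol; the cyanomethyl member's barrier less the tert-butyl member's makes a gap of +2.3 kcal/mol before the change and of +1.9 kcal/mol after, a move of 0.4 kcal/mol.

Across 562 counted pairs of 457 reactions in this class, a single barrier moves by a median of 13.5 kcal/mol, the gap of a pair by a median of 0.4 kcal/mol, signs left aside; eight of ten gaps keep within 0.7 kcal/mol; 276 of the pairs have a gap that is called in electronic energy: in free energy the order is kept in 221 of these, turned round in none and too close to call in 55; the count holds this pair too.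

With a further pair of the class in view, the gap in electronic energy stands for the gap in free energy, give or take 0.7 kcal/mol in eight cases of ten; a barrier by itself moves by 13.5 kcal/mol in the median, at least twice as far as a gap (0.4 kcal/mol); how true the harmonic treatment is lies outside these numbers.

With 0.4 kcal/mol, the move of this pair's gap lies within the 0.7 kcal/mol that eight of ten keep; and the order stands: the lower barrier is the tert-butyl member's in electronic energy and in free energy.

How often such an estimate holds was counted on some computed cases of the class; for further cases it may hold less often.

The def2-SVP basis is too small for the bonds of oxidised sulfur. With the geometries unchanged, a better level, ωB97M-V/def2-TZVP, gives electronic barriers of 17.0 kcal/mol for the tert-butyl member and 19.3 kcal/mol for the cyanomethyl member.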